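`C[C:5](C)=[S+:4][O-:6].CC(C)(C)C[C:1]#[CH:3]`

Which bonds have to be made and which broken, and what part do C5-C1 and O6-C3 play? Read it off the reaction as drawn: `C[C:5](C)=[S+:4][O-:6].CC(C)(C)C[C:1]#[CH:3]>>CC(C)(C)C[C:1]1=[CH:3][O:6][S:4][C:5]1(C)C`. The step drawn here, read from left to right, is a 1,3-dipolar cycloaddition of a sulfine (a thiocarbonyl oxide) to an alkyne.

On the left you have two molecules. The sulfine `C[C:5](C)=[S+:4][O-:6]` is a chain of three atoms, C5, S4 and O6, with a formal positive charge on S4 and a formal negative charge on O6, and C5 bears two methyl groups. The alkyne `[CH:3]#[C:1]CC(C)(C)C` has its triple bond between C1 and C3. C3 is the terminal carbon and bears a hydrogen; C1 bears a neopentyl group, attached through its methylene end. On the right you have one molecule, `CC(C)(C)C[C:1]1=[CH:3][O:6][S:4][C:5]1(C)C`. What is new there? C5-C1 is a new bond, joining the sulfine's carbon to the inner alkyne carbon, and O6-C3 is a new bond, joining the sulfine's oxygen to the terminal one. These two bonds close a ring of five atoms: C1, C3, O6, S4 and C5. And what is gone? C5-S4 drops to a single bond, and you now find a double bond between C1 and C3 in place of the triple bond. Does any drawn bond break outright? None does. The formal charges on S4 and O6 are gone as well.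

The class is one in which two molecules become one; geometries, harmonic frequencies and energies are all computed at B3LYP-D3(BJ)/def2-SVP in the gas phase; each reaction energy is the difference between the separate, relaxed molecules of the two sides: what the product side has, less what the reactant side has; 298.15 K, every species an ideal gas at 1 atm. This step's reaction energy: -54.7 kcal/mol in electronic energy, -36.0 kcal/mol in free energy; the correction is +18.7 kcal/mol. +15.1 kcal/mol is the entropy term by itself: two freely moving molecules have become one, which trades translation and rotation for vibration; the remaining +3.6 kcal/mol of the correction comes from zero-point energy and thermal enthalpy. Class aside, over 22,021 computed steps in which two molecules become one, none larger than 28 non-hydrogen atoms, the median of the corrections is +18.1 kcal/mol and four in five fall between +16.1 kcal/mol and +19.7 kcal/mol; where no class is known, add 18.1 kcal/mol to the electronic reaction energy and keep a margin of 2.0 kcal/mol. The margin is too narrow for some kinds of joining, though, whose correction is only about 15 kcal/mol. Within the class, over 679 counted steps, the correction has its median at +17.8 kcal/mol; +16.3 kcal/mol to +19.2 kcal/mol holds four of five; this step lies inside that range. On a further step of the class the estimate of the reaction energy in free energy is its electronic reaction energy plus 17.8 kcal/mol, give or take 1.5 kcal/mol, that range's farthest reach from its median; neither margin says how accurate a reaction energy is at this level: each measures the spread of the correction. On this step the coarser rule gives -36.6 kcal/mol against -36.0 kcal/mol computed: 0.6 kcal/mol apart, inside the coarser rule's margin of 2.0 kcal/mol. By the class's rule the estimate is -54.7 kcal/mol plus 17.8 kcal/mol, or -36.9 kcal/mol: a gap of 0.9 kcal/mol to the computed -36.0 kcal/mol, inside that rule's margin of 1.5 kcal/mol; of the two the rule by the count of molecules lands nearer. Oxidised sulfur needs a larger basis than def2-SVP. With the geometries unchanged, a better level, ωB97M-V/def2-TZVP, gives this step an electronic reaction energy of -43.4 kcal/mol.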